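Let us start with what stands on the board. The allyl partner is `C1CO[B:3]([CH2:9][CH:2]=[CH2:5])O1`. Its boron, B3, sits in a five-membered ring between two oxygen atoms, and its third bond goes to the methylene carbon C9. C9 is joined to C2, and C2 carries a double bond to the terminal methylene C5. The other partner is `[CH2:7]=[O:4]`, a carbonyl group with nothing but hydrogen on C7. The product is `C1CO[B:3]([O:4][CH2:7][CH2:5][CH:2]=[CH2:9])O1`.

Which bonds must change? C5-C7 forms and B3-O4 forms. C9-B3 breaks. C2-C9 rises to a double bond, C5-C2 drops to a single bond, and O4-C7 drops to a single bond. The six reacting atoms B3, O4, C7, C5, C2 and C9 form a ring at the transition state, and the fold we follow is the boat.

What would one say from the structures alone? The forecaster reasoned that the two ring oxygens on boron temper its appetite for the carbonyl oxygen, and it thought that an unsubstituted carbonyl partner should still react with ease. It expected the boat to cost something on top of a chair, and its figure for the barrier was built up in that way. The forecaster argued that boron seeks oxygen and that the boron-oxygen bond should therefore run ahead of the carbon-carbon bond. The forecaster judged that the saddle point should come early, since it expected a strong boron-oxygen bond to replace a boron-carbon bond in a product lying well below the start. The forecaster pictured no intermediate between the uneven bond changes, so the path should pass through one transition state in one continuous run.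

Now we walk the path. Two conventions before anything else: the bond orders are of Wiberg's kind, in the IAO basis and the charges are IAO charges, and what follows is electronic energy at B3LYP-D3(BJ)/def2-SVP in the gas phase wherever nothing else is named, with each barrier counted from the complex of the two partners.

We stop in the middle of the stretch and look at the two changing sigma bonds around boron and at the gap between the two carbon ends: 50% into the stretch of the path in which the bonds change, the electronic energy at B3LYP-D3(BJ)/def2-SVP in the gas phase stands at 12.2 kcal/mol above the complex of the two partners; C5-C7 is 2.40 Å long (bond order 0.23), B3-O4 is 1.58 Å long (0.64), C9-B3 is 1.71 Å long (0.74).

Where is the top from here? In the calculation the transition state lies at 56% of the stretch of the path in which the bonds change. The climb to it comes out as a barrier of 12.4 kcal/mol in electronic energy above the complex of the two partners at B3LYP-D3(BJ)/def2-SVP in the gas phase. Beside it we write the second level's value, a barrier of 15.2 kcal/mol in electronic energy above the complex of the two partners at ωB97M-V/def2-TZVP//B3LYP-D3(BJ)/def2-SVP in the gas phase. On the height, the blind forecast of 15.0 kcal/mol for the barrier in electronic energy above the complex of the two partners at B3LYP-D3(BJ)/def2-SVP in the gas phase came out 2.6 kcal/mol too high.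

Next we ask how the bonds are spread along the stretch. B3-O4 is half changed at 43% of the stretch of the path in which the bonds change, and C5-C7 is half changed at 65% of that stretch. Concerning the sequence, the blind forecast that B3-O4 would change before C5-C7 along the path holds: along the path B3-O4 changes before C5-C7. For the bond to the old allylic carbon, along the path C5-C7 and C9-B3 change together.

As to the place of the saddle point among the bond changes, the blind forecast that the transition state would be early holds: judged by how far the bond changes have come, the transition state is early.

The forecast that the path would run in one stage holds: the path has a single stage.

What remains is the product end, where we look at the same three bonds once again: 97% into the stretch of the path in which the bonds change, the electronic energy at B3LYP-D3(BJ)/def2-SVP in the gas phase stands at 19.7 kcal/mol below the complex of the two partners; C5-C7 is 1.58 Å long (bond order 0.95), B3-O4 is 1.36 Å long (1.10), C9-B3 is 2.38 Å long (0.09).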